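A: Start from the drawing, `F/[CH:8]=[CH:4]\[CH2:6][O:2][CH:5]=[CH2:9]`. O2 links a vinyl group, C5 and C9, to an allyl group, C6, C4 and C8. The fluorine sits on C8, the end carbon of the allyl part. C9 carries only hydrogens.

B: And the product?

A: `F[C@@H:8]([CH2:9][CH:5]=[O:2])[CH:4]=[CH2:6]`. C9-C8 forms and O2-C6 breaks. C5-O2 rises to a double bond, and so does C6-C4. C9-C5 drops to a single bond, and C4-C8 does likewise. C8 ends up as a stereocentre that bears the fluorine.

B: Six atoms in a loop, then. What shape does the saddle point have?

A: The reacting atoms form a ring of six atoms, a boat.

B: What would one say from the structures alone?

A: The forecaster reasoned that both bond changes are coupled through one cyclic reorganisation of electrons, so the path should run in one stage through one saddle. It reasoned that the lone pairs on oxygen support the departing fragment, so the cleavage of the carbon-oxygen bond should come before the carbon-carbon bond closes. The forecaster thought that fluorine makes C8 a poorer partner for bond formation, which should push the same way.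

B: And the height and position?

A: The forecaster expected the boat to cost something on top of the usual chair barrier, and it expected the fluorine to add some repulsion. The forecaster judged the conversion of the enol ether into the aldehyde to be moderately exothermic, so the saddle should lie midway.

B: Conventions, before any numbers.

A: Two of them: energies are given in electronic energy at B3LYP-D3(BJ)/def2-SVP in the gas phase, unless something else is named, and a barrier is counted from the minimum at the reactant end of the path. Also, bond orders are Wiberg bond orders in the IAO basis.

B: Then walk the path. Where do the two ends, C9 and C8, stand near the start of the stretch, and how is the ether bond there?

A: In the calculation, at 4% of the stretch of the path in which the bonds change the electronic energy at B3LYP-D3(BJ)/def2-SVP in the gas phase is 17.7 kcal/mol above the minimum at the reactant end of the path, with C9-C8 at 2.71 Å (bond order 0.03), O2-C6 at 1.55 Å (0.84).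

B: Now look at the same two bonds at the top.

A: There, at 42% of that stretch the energy is 33.1 kcal/mol, with C9-C8 at 2.39 Å (bond order 0.29), O2-C6 at 2.01 Å (0.37).

B: That is the saddle point?

A: Yes; the transition state comes at 42% of the stretch of the path in which the bonds change. On its location, the blind forecast that the transition state would be central holds: judged by how far the bond changes have come, the transition state is central.

B: Which of the two bonds goes first?

A: The forecast that O2-C6 would change before C9-C8 along the path holds: along the path O2-C6 changes before C9-C8.

B: Is there any pause on the way?

A: As to the course of the path, the forecast that the path would run in one stage holds: along the path the bonds change in one stage.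

B: The barrier itself?

A: The optimised path has a 33.1 kcal/mol barrier in electronic energy above the minimum at the reactant end of the path at B3LYP-D3(BJ)/def2-SVP in the gas phase. A single-point energy on the same geometries yields a 38.7 kcal/mol barrier in electronic energy above the minimum at the reactant end of the path at ωB97M-V/def2-TZVP//B3LYP-D3(BJ)/def2-SVP in the gas phase.

B: And the estimate of the height?

A: For the height, the blind forecast of 33.0 kcal/mol for the barrier in electronic energy above the minimum at the reactant end of the path at B3LYP-D3(BJ)/def2-SVP in the gas phase lies 0.1 kcal/mol under the calculated value and counts as a hit.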